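What exactly do I quote as "the barrier" of this reaction, if one saddle point can carry several numbers?

Let us begin with the structures. Two bonds have to be made in `FC(F)(F)[C:1]#[N+:2][O-:6].C[N:8]=[C:7]=O>>C[n:8]1[o:6][n:2][c:1](C(F)(F)F)[c:7]1=O`: C1-C7 and O6-N8. Now read off the atoms. C1 carries the trifluoromethyl group and is joined to N2, and N2 is joined to O6, so those three atoms come from one partner. As drawn, O6 bears the negative charge and N2 the positive one. C7 and N8 are neighbours in the other partner, where N8 carries the methyl group and C7 carries the oxygen of the isocyanate group. No bond has to be broken in the drawing: N2-O6, C1-N2 and C7-N8 stay in the product, whose ring runs N8, O6, N2, C1, C7 and back to N8.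

The step drawn here, read from left to right, is a 1,3-dipolar cycloaddition of a nitrile oxide to an isocyanate. This way round at the carbon-nitrogen double bond is one of several ways in which these two partners could add: at either double bond of the isocyanate group, and either way round at each; calculation alone does not settle which way such partners take in an experiment.

That much the structures tell us. What remains open is a set of questions. How high is the saddle point between these two ends? From which starting point is that height counted? And how far does the number move from one level of theory to another?

We need a convention before any number means anything: energies are given in electronic energy at ωB97M-V/def2-TZVP//B3LYP-D3(BJ)/def2-SVP in the gas phase and a barrier is counted from the separated molecules, unless something else is named. The calculation finds a barrier of 39.2 kcal/mol in electronic energy above the separated molecules at ωB97M-V/def2-TZVP//B3LYP-D3(BJ)/def2-SVP in the gas phase.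

Now take the starting point. The two partners also form a complex, the minimum at the reactant end of the path, and that minimum is a starting point of its own. Counted from there, the same saddle point carries a barrier of 43.7 kcal/mol in electronic energy above the complex of the two partners at ωB97M-V/def2-TZVP//B3LYP-D3(BJ)/def2-SVP in the gas phase. How far apart do the two zeros lie? Counted from the complex of the two partners the barrier in electronic energy at B3LYP-D3(BJ)/def2-SVP in the gas phase is 6.0 kcal/mol higher than counted from the separated molecules. Keep basis-set superposition in mind: with a double-zeta basis, partners that sit close use each other's basis functions, so the complex and the saddle point both come out a few kcal/mol too low relative to the separated molecules.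

Let us turn to the level of theory, and keep the geometries just as they are. Level after level on the same structures (the saddle point and the minima on both sides, from B3LYP-D3(BJ)/def2-SVP), the barrier in electronic energy above the separated molecules in the gas phase reads 32.7 kcal/mol at B3LYP-D3(BJ)/def2-SVP, 34.9 kcal/mol at B3LYP/6-31G(d), 44.0 kcal/mol at M06-2X/def2-TZVP, 32.8 kcal/mol at PBE0-D3(BJ)/def2-SVP and 39.2 kcal/mol at ωB97M-V/def2-TZVP. Each entry can also be set against the level that produced the geometries. Going one entry along, in electronic energy in the gas phase, the change from B3LYP-D3(BJ)/def2-SVP to B3LYP/6-31G(d)//B3LYP-D3(BJ)/def2-SVP raises the barrier, counted from the separated molecules, by 2.2 kcal/mol. The next entry brings a shift of its own: in electronic energy in the gas phase, the change from B3LYP-D3(BJ)/def2-SVP to M06-2X/def2-TZVP//B3LYP-D3(BJ)/def2-SVP raises the barrier, counted from the separated molecules, by 11.3 kcal/mol. For the entry after that, in electronic energy in the gas phase, the change from B3LYP-D3(BJ)/def2-SVP to PBE0-D3(BJ)/def2-SVP//B3LYP-D3(BJ)/def2-SVP moves the barrier, counted from the separated molecules, by 0.1 kcal/mol: the two values count as about the same.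

Where does the step lead? The step has a -6.6 kcal/mol reaction energy in electronic energy between the minima at the two ends of the path at B3LYP-D3(BJ)/def2-SVP in the gas phase. The same step has a -13.2 kcal/mol reaction energy in electronic energy between the minima at the two ends of the path at ωB97M-V/def2-TZVP//B3LYP-D3(BJ)/def2-SVP in the gas phase.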